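A: Take the step as drawn: `[n:11]1[n:1][c:10]([n:7][n:2][c:8]1-c1ccc(C(Nc2c3n(cnc3ccc2)-c2ccccc2)=O)cc1)C.[CH2:4]=[CH:5]OC>>c12cccc(NC(=O)c3ccc([C@@:8]45[N:11]=[N:1][C@:10](C)([C@@H:5](OC)[CH2:4]5)[N:7]=[N:2]4)cc3)c2n(-c2ccccc2)cn1`.

B: Read me the structures.

A: The substrate has a six-membered ring of two carbons and four nitrogens. C10 carries the methyl group, and C8 carries a phenyl ring bearing an amide. In the methyl vinyl ether, C5 carries the methoxy group and is double-bonded to the terminal methylene carbon C4. On the product side, C8-C4 and C10-C5 are new bonds. C4-C5 turns into a single bond, and N1-N11 and N2-N7 rise to double bonds.

A: The reaction is a cycloaddition of an alkene to a tetrazine, as far as the bicycle that still holds nitrogen.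

B: What can be reasoned from the drawing?

A: The forecaster saw the structures, the bonds that change, the method and what was asked, and no number. The forecaster reasoned that the methoxy group would make C4 the nucleophilic end. It expected C4 to attack C8. It argued that C8 would be more electrophilic than C10, since the methyl group on C10 would donate.

B: And the aryl group on C8?

A: The forecaster thought the aryl group would delocalise the charge developing in the ring. It assumed that group would do little to keep the methylene carbon away.

B: What did that imply for the two distances?

A: C8-C4 should be clearly the shorter of the two at the transition state. C10-C5 should be the longer, since C5 carries the methoxy group and approaches a methyl-bearing carbon.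

B: And the height of the barrier?

A: The forecaster judged the tetrazine only moderately activated. It thought the methyl vinyl ether a modest partner. It reasoned that good orbital matching would offset the cost to the ring. It also reasoned that the barrier would omit the entropy penalty and would benefit from dispersion attraction between the partners.

B: Now the calculation.

A: The neural network potential OrbMol v2 supplied both energies and geometries. The potential mimics ωB97M-V/def2-TZVPD. Energies and geometries both include a correction from a small network trained on related steps at the potential's target DFT level. Gas-phase electronic energy is meant, measured from the isolated molecules. The calculation arrives at a barrier of 15.2 kcal/mol. The blind forecast of 9.0 kcal/mol for the barrier came out 6.2 kcal/mol too low. One initial conformer stands behind the barrier.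

B: And the product side?

A: Next comes a reaction energy of -17.0 kcal/mol between the separated, relaxed molecules of the two sides. The product has C8-C4 measuring 1.55 Å at the product end of the path and a C10-C5 distance of 1.56 Å at the path's product end.

B: Then the transition state itself, ring first.

A: Charges and Wiberg bond orders are from GFN2-xTB. Around C8 the computed structure has an N11-C8 bond order of 1.18 at the transition state and a C8-N2 bond order of 1.19. Around C10 there is a C10-N1 bond order of 1.24 and a C10-N7 bond order of 1.25.

B: The nitrogen pairs and the alkene?

A: The nitrogen pairs show an N1-N11 bond order of 1.55 and an N2-N7 bond order of 1.54. The alkene carbons share a C4-C5 bond order of 1.44.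

B: What about the two forming bonds?

A: They carry a C8-C4 bond order of 0.41 and a C10-C5 bond order of 0.25.

B: And their lengths?

A: The optimised structure has C8-C4 of length 2.00 Å at the saddle. The guess of 2.05 Å for C8-C4 turned out 0.05 Å too long. The other forming bond has C10-C5 of length 2.21 Å at the transition state. The forecast of 2.40 Å for C10-C5 came out 0.19 Å too long.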